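`[c:4]1([cH:9]cc(c[c:6]1[CH3:2])C)-[c:5]1[cH:7]s/c([n:3]1[CH2:8]C#C)=N\C(c1ccccc1)=O`

A five-membered ring and a six-membered aromatic ring form the core of this molecule, joined by a single bond from C5 to C4. The five-membered ring holds sulfur, N3, C5, C7 and a carbon bearing an exocyclic nitrogen, and that nitrogen carries a benzoyl group. N3 carries a propargyl group, which ends in a carbon-carbon triple bond, and the six-membered ring carries a methyl group opposite C4. The structure is drawn here: `[c:4]1([cH:9]cc(c[c:6]1[CH3:2])C)-[c:5]1[cH:7]s/c([n:3]1[CH2:8]C#C)=N\C(c1ccccc1)=O` The moving part is C5-C4, and start and end are drawn alike. What happens here is a turn around the bond between two aromatic rings, through the flat form. Next to the axis, C7 bears a hydrogen, N3 bears a methylene carbon, C9 bears a hydrogen and C6 bears a methyl group. In the flat form N3 lines up with C9, and C7 with C6. Both geometries and energies rest on a neural network potential named OrbMol v2.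

The forecaster, who had only the drawing and the motion, began with the groups beside the moving bond and set aside the methyl group on the far side of the aryl ring as playing no steric role. At the start, the forecaster reasoned, the methyl on C6 and the propargyl arm on N3 could not approach one plane, and the rings had to sit not far from perpendicular; the electron-rich ring stood to gain too little from overlap with the aryl ring to pull the angle much further down. The specified flat form seemed the easier of the two passages, for it avoided setting methyl against methylene. It still carried two contacts, H9 against the methylene on N3 and the methyl on C6 against H7, and the forecaster judged that the outward splay of the exocyclic angles at the five-membered ring eased both. In-plane bending of bonds and angles and a turn of the propargyl arm out of the plane, leaving the methylene hydrogens to face H9, were counted as further relief, and regained conjugation was thought to repay a little of the cost. The forecaster therefore likened the passage to a doubly hindered biaryl rotation moderated by the five-membered ring, and committed to a barrier on that footing.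

The potential mimics ωB97M-V/def2-TZVPD. The calculation traced the turn from start to end, through one saddle point. The scale is gas-phase electronic energy, from the starting form. The passage demands a climb of 13.8 kcal/mol to the saddle point. A single starting conformer underlies the barrier. The guess of 10.0 kcal/mol for the barrier ended up 3.8 kcal/mol too low. The end lies at 0.4 kcal/mol against the start, which counts as level. The twist of one ring against the other goes from about 85° at the outset to 5° at the top and to about 70° at the finish. The forecast of 70° for the twist at the start was about 15° too narrow. At the top the torsion N3-C5-C4-C6 comes to 173°. The two contacts named in the forecast can now be read off the geometry. Where N3 passes C9, H8···H9 closes to 1.82 Å at the top, and where C7 passes C6, the nearest approach is H7···H2 at 1.93 Å. At the outset C5-C4 is 1.48 Å, at the top 1.50 Å, at the finish 1.48 Å, and the angle C5-C4-C6 passes from 120° through 122° at the top to 121°. A second flat form, N3 beside C6, was left out.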